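What sits at the reacting atoms of these two molecules, and which bonds are new once they have joined?

Take the left side of the drawing. In `Cl[C:4]#[N+:6][N-:8]c1ccccc1` a chlorine sits on C4 and a phenyl ring on N8, and N6 stands between those two atoms. C4 and N6 share a triple bond; N6 carries a formal positive charge and N8 a formal negative charge. In `FC(F)(F)[N:3]=[CH2:5]` a trifluoromethyl group sits on N3, and a double bond links N3 to C5, a methylene end with two hydrogens. This molecule carries no formal charges. On the right side stands one molecule, `FC(F)(F)[N:3]1[C:4](Cl)=[N:6][N:8](c2ccccc2)[CH2:5]1`, also free of formal charges. As drawn, from left to right, this step is a 1,3-dipolar cycloaddition of a nitrile imine to an imine.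

Two bonds are new on the product side: C4-N3 joins the chlorine-bearing carbon to the nitrogen of the imine, and N8-C5 joins the phenyl-bearing nitrogen to the methylene end. No bond is gone as drawn, and no atom leaves its partner. The triple bond C4-N6 drops to a double bond, and the double bond N3-C5 drops to a single bond. The product holds a ring of five atoms: N3, C4, N6, N8 and C5. In that ring C5 stands between N3 and N8, and N6 and N8 are neighbours. C4, N3 and N8 each have three neighbours in the product, with the chlorine, the trifluoromethyl group and the phenyl ring as the outside neighbour of each in turn.

Reaction energies are differences between the separate, relaxed molecules of the two sides; all energies are electronic energies in the gas phase; one set of geometries, optimised at B3LYP-D3(BJ)/def2-SVP, serves both levels. This step's reaction energy reads -64.8 kcal/mol at M06-2X/def2-TZVP and -67.5 kcal/mol at ωB97M-V/def2-TZVP, a shift of -2.7 kcal/mol. For this class (49 counted steps), the shift has a median of -2.6 kcal/mol, eight of ten from -3.2 kcal/mol to -1.9 kcal/mol; among those counted, this step lies inside that span. With a further step of this class in hand, take 2.6 kcal/mol off the value at M06-2X/def2-TZVP, and the result estimates that step's reaction energy at ωB97M-V/def2-TZVP; 0.7 kcal/mol is the margin, as far as that span reaches from the median; the margin tells how well the one level can stand in for the other in this class, not how accurate either is. On this step: -64.8 kcal/mol less 2.6 kcal/mol gives -67.4 kcal/mol; the calculation at ωB97M-V/def2-TZVP has -67.5 kcal/mol; the difference, 0.1 kcal/mol, is inside the margin.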